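Note to self, start with the drawing, `C/[N:6]=[CH:1]/[CH-:9][N+:2]#[C:7]C1CCCC1>>C[n:6]1[cH:1][cH:9][n:2][c:7]1C1CCCC1`: N6 carries a methyl group, C7 carries a cyclopentyl group, and C1 and C9 each carry one hydrogen.

The step drawn here, read from left to right, is a ring closure of a C-imidoyl nitrile ylide to an imidazole.

The reactant is an open chain with two formal charges, minus on C9 and plus on N2, and it is neutral overall. Along that chain, N6 is double-bonded to C1, C1 is singly bonded to C9, C9 is singly bonded to N2, and N2 is triple-bonded to C7. N6 and C7 each have two neighbours here. The product carries no formal charges. Its imidazole ring has five atoms. One new bond appears on the product side: C7-N6 forms, and this closes the ring through C1, C9 and N2. No bond between any two atoms is gone. Writing the product with alternating single and double bonds, C1-N6 drops to a single bond, C9-C1 rises to a double bond, and C7-N2 drops to a double bond. N6 ends with three neighbours: C1, C7 and the methyl carbon. C7 has three as well: N2, N6 and the cyclopentyl group.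

Electronic energies in the gas phase are used throughout; both levels are run on one set of geometries, from B3LYP-D3(BJ)/def2-SVP; each reaction energy is taken between the reactant and the product, each at its lowest located minimum.

The reaction energy of this step is -56.6 kcal/mol at B3LYP-D3(BJ)/def2-SVP, -64.7 kcal/mol at ωB97M-V/def2-TZVP: the reaction energy shifts by -8.1 kcal/mol.

For this class (77 counted steps), shifts run from -8.3 kcal/mol to -6.1 kcal/mol in eight cases of ten, with a median of -7.2 kcal/mol; this step is among those counted and lies inside that span.

Given a further step of the class, the class's rule gives that step's reaction energy at ωB97M-V/def2-TZVP as the one at B3LYP-D3(BJ)/def2-SVP less 7.2 kcal/mol; 1.1 kcal/mol is the margin, as far as that span reaches from the median; the margin tells how well the one level can stand in for the other in this class, not how accurate either is.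

Worked on this step, -56.6 kcal/mol less 7.2 kcal/mol makes -63.8 kcal/mol, where ωB97M-V/def2-TZVP gives -64.7 kcal/mol, a gap of 0.9 kcal/mol, inside the margin; if the 7.2 kcal/mol is left out, the gap comes to 8.1 kcal/mol.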